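I begin with what is drawn. The first reactant is `O=[C:9](O)[O:2]O`. Its carbon C9 carries a carbonyl oxygen, a hydroxyl group and the peroxy oxygen O2, and O2 bears a further hydroxyl oxygen. The second reactant is `C=[CH2:4]`. C4 is one end of a carbon-carbon double bond and holds H4. The products are `O=[CH:9]O` and `C=[CH:4][O:2]O`.

Now I list the changes. C9-H4 forms. O2-C4 forms. C4-H4 breaks. C9-O2 breaks. Two bonds form and two break, so the two molecules swap partners. The reacting atoms C9, O2, C4 and H4 make a ring of four atoms at the transition state.

What would one expect from the structures alone? The forecaster reasoned that nothing in either molecule activates the exchange. It thought the bond from the vinylic carbon to hydrogen strong and non-acidic. It reasoned that C9 would have to take up hydrogen as something close to a hydride. The forecaster argued that the small ring would force sharp angles on the hydrogen and give poor orbital overlap, so the barrier should be very high. The forecaster judged C9-O2 the weaker and more polarisable of the two breaking bonds, with a reasonable leaving group on it. It expected the carbon left behind to be stabilised by its two oxygen neighbours, so this bond should be strongly stretched at the saddle point. The hydrogen was expected to bridge its two carbons, with C9-H4 only partly made. The forecaster concluded that the loss of C9-O2 would be further along than the making of C9-H4.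

The energies are electronic energies at B3LYP-D3/TZVP in the gas phase, each side as the set optimised it, each molecule on its own: the energies and the saddle point come from the RGD1 data set, which assigned the saddle point to this reaction with a trained classifier and reports no path followed from it at a DFT level. Ours are the bond orders (Wiberg, IAO basis) and the IAO charges, at B3LYP-D3(BJ)/def2-SVP on the set's geometries.

I look at the geometry of the ring. The optimised saddle point has 1.42 Å for C9-H4 and 1.77 Å for O2-C4 and 1.31 Å for C4-H4 and 1.71 Å for C9-O2 at the transition state. For the bond to hydrogen, the forecast of 1.40 Å for C9-H4 is 0.02 Å shorter than the calculated value and counts as a hit. The forecast of 1.95 Å for C9-O2 is 0.24 Å longer than the calculated value.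

How far has each bond come? I take the two bonds at C9: C9-O2 stands at 51% of its change in bond order, and C9-H4 stands at 40% of its change in bond order. On that pair, the blind forecast that C9-O2 would be further along than C9-H4 at the transition state has the numbers leaning in its favour: they put C9-O2 ahead, though not by enough on every measure for a firm call. Next I take the two bonds at C4. At the transition state, O2-C4 and C4-H4 are about equally far along. Where does the whole picture stand? On average the four forming and breaking bonds stand at 46% of their change in bond order at the transition state, and the saddle point is central.

How high is the climb? The calculation finds a barrier above the separate reactants that comes to 87.3 kcal/mol. Set against that number, the blind forecast of 85.0 kcal/mol for the barrier lies 2.3 kcal/mol under the calculated value. Comparing the two sides yields a reaction energy that comes to 11.4 kcal/mol. For the way back there is a 75.9 kcal/mol reverse barrier above the separate products.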